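Which bonds have to be made and broken in `COC(=O)[C@H]1[C@H](C(C)=O)[C@H:7]2[CH:4]=[N:3][C@@H:6]1[N:9]=[N:5]2>>COC(=O)[C@H]1[C@H](C(C)=O)[CH:7]=[CH:4][N:3]=[CH:6]1.[N:5]#[N:9]`, and what barrier does the calculation give for this step?

C7-N5 and N9-C6 have to break, and what has to be made is extra bonding between atoms already joined, at C7-C4, C6-N3 and N5-N9. As drawn, from left to right, this step is a retro-Diels-Alder loss of dinitrogen from the bicyclic adduct of an azine and an alkene.

The reactant `COC(=O)[C@H]1[C@H](C(C)=O)[C@H:7]2[CH:4]=[N:3][C@@H:6]1[N:9]=[N:5]2` has two bridgeheads, C7 and C6, each bearing one hydrogen, and three two-atom bridges link them. One bridge is N3 and C4, joined by a double bond, with C4 on C7 and N3 on C6. The second is N5 and N9, also joined by a double bond, with N5 on C7 and N9 on C6. The third is a pair of saturated ring carbons: the one on C7 carries an acetyl group, the one on C6 a methyl ester group. Any two bridges with the bridgeheads make a six-membered ring.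

N5 and N9 leave as dinitrogen `N#N`, a triple bond now joining them. What remains is `COC(=O)[C@H]1[C@H](C(C)=O)[CH:7]=[CH:4][N:3]=[CH:6]1`, a six-membered ring holding N3 as its one nitrogen. In it C7-C4 rises to a double bond, C6-N3 rises to a double bond, and N3-C4 drops to a single bond. C7 now bears its hydrogen, C4 and the acetyl-bearing carbon; C6 bears its hydrogen, N3 and the ester-bearing carbon.

On geometries from B3LYP-D3(BJ)/def2-SVP throughout: electronic energies in the gas phase, with barriers from the reactant at its lowest located minimum. Between B3LYP-D3(BJ)/def2-SVP and ωB97M-V/def2-TZVP this step's barrier moves by +3.5 kcal/mol: from 7.4 kcal/mol to 10.9 kcal/mol. For that change the class's median is +3.3 kcal/mol over 376 steps computed alike; eight of ten lie between +2.8 kcal/mol and +3.8 kcal/mol; this step lies inside that span. Take the barrier at B3LYP-D3(BJ)/def2-SVP of a next step computed alike and add the median of its class; the barrier at ωB97M-V/def2-TZVP should lie within 0.5 kcal/mol of that: of the steps counted, eight of ten or more bear that out. If nothing is added, this step's barrier at B3LYP-D3(BJ)/def2-SVP is 3.5 kcal/mol off the one at ωB97M-V/def2-TZVP; adding the median gives 10.7 kcal/mol and leaves 0.2 kcal/mol: within the allowance. This step is not among the 376 steps counted.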